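The question is which bonds change in `C/[CH:3]=[CH:7]/[CH:6]=[CH:4]/Cl.CC(C)[CH:5]=[O:2]>>CC(C)[C@H:5]1[C@H:4](Cl)[CH:6]=[CH:7][C@H:3](C)[O:2]1`, and how the barrier of this step stands among the steps of its class. The step drawn here, read from left to right, is a hetero-Diels-Alder reaction of a diene with a heterodienophile.

Two bonds have to be made, C4-C5 and C3-O2, and no bond of the drawn reactants has to break outright. C4-C6 drops to a single bond, C7-C3 drops to a single bond and C5-O2 drops to a single bond, while C6-C7 rises to a double bond.

The diene is `C/[CH:3]=[CH:7]/[CH:6]=[CH:4]/Cl`, an open chain of four carbons, C3, C7, C6 and C4 in that sequence, with its two double bonds at C7-C3 and C4-C6. The chain ends are C3 and C4. C3 bears a methyl group and one hydrogen, and C4 bears a chlorine atom and one hydrogen. The inner atoms C7 and C6 each bear one hydrogen. The heterodienophile is `CC(C)[CH:5]=[O:2]`, an aldehyde. Its carbonyl carbon C5 is double-bonded to O2 and bears one hydrogen and an isopropyl group, and O2 bears nothing else. At the saddle point the reacting atoms form a ring of six atoms, and the transition state is exo.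

The product, `CC(C)[C@H:5]1[C@H:4](Cl)[CH:6]=[CH:7][C@H:3](C)[O:2]1`, contains a new six-membered ring of five carbons and one oxygen, with its one double bond at C6-C7. O2 is now an ether oxygen between C3 and C5. C5 keeps the isopropyl group, C4 the chlorine atom and C3 the methyl group, and all three are stereocentres as drawn.

Geometries from B3LYP-D3(BJ)/def2-SVP; on them electronic energies in the gas phase, barriers from the separated molecules. This step's barrier reads 19.1 kcal/mol at B3LYP-D3(BJ)/def2-SVP and 23.4 kcal/mol at B3LYP-D3(BJ)/def2-TZVP, a move by +4.3 kcal/mol. In its class, 638 steps computed alike, the same change comes to +3.9 kcal/mol in the median and to between +3.0 kcal/mol and +4.9 kcal/mol in eight of ten: this step lies inside that span. Add the class's median to a barrier at B3LYP-D3(BJ)/def2-SVP: in eight of ten or more of these steps the sum lay within 1.0 kcal/mol of the barrier at B3LYP-D3(BJ)/def2-TZVP; on a next step of the class allow for as much. On this step itself 19.1 kcal/mol with the median added gives 23.0 kcal/mol, 0.4 kcal/mol from the 23.4 kcal/mol at B3LYP-D3(BJ)/def2-TZVP: within that allowance.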